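`C[CH:7]=[N+:5]=[N-:6].C[C:3]#[C:2]c1ccoc1`

Two bonds have to be made in this step, C7-C3 and N6-C2, and we put the whole reaction on the board to see them: `C[CH:7]=[N+:5]=[N-:6].C[C:3]#[C:2]c1ccoc1>>C[C@@H:7]1[N:5]=[N:6][C:2](c2ccoc2)=[C:3]1C`. Nothing is drawn as breaking outright, but C7-N5 drops to a single bond, and the triple bond C3-C2 appears as a double bond in the drawn product. In that product C7, N5, N6, C2 and C3 make up a five-membered ring, with the furan ring on C2 and a methyl group on each of C3 and C7. How high is the saddle point between these two ends? And when we say "the barrier" of that saddle point, which number do we mean?

As drawn, from left to right, this step is a 1,3-dipolar cycloaddition of a diazo compound to an alkyne.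

We need a convention for the energies, so let us fix it now: the level is ωB97M-V/def2-TZVP//B3LYP-D3(BJ)/def2-SVP in the gas phase, the energies are given in electronic energy and a barrier is counted from the separated molecules, unless something else is named. Our starting figure, then, is the bare one, and the calculation gives a barrier that comes to 17.2 kcal/mol in electronic energy above the separated molecules at ωB97M-V/def2-TZVP//B3LYP-D3(BJ)/def2-SVP in the gas phase.

Now we walk along the kinds of energy, one term at a time. The zero-point term comes next on the board, and here we write down a barrier that comes to 18.5 kcal/mol in electronic energy with zero-point energy above the separated molecules at ωB97M-V/def2-TZVP//B3LYP-D3(BJ)/def2-SVP in the gas phase. For the record of the shift itself, going from electronic energy to electronic energy with zero-point energy at B3LYP-D3(BJ)/def2-SVP in the gas phase raises the barrier, counted from the separated molecules, by 1.3 kcal/mol. With the thermal terms we reach the enthalpy, and the entry is a barrier that comes to 17.8 kcal/mol in enthalpy above the separated molecules at ωB97M-V/def2-TZVP//B3LYP-D3(BJ)/def2-SVP in the gas phase. Set beside the bare figure, going from electronic energy to enthalpy at B3LYP-D3(BJ)/def2-SVP in the gas phase moves the barrier, counted from the separated molecules, by 0.6 kcal/mol: the two values count as about the same.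

The next quantity is the one that enters the rate constant in transition state theory: the difference between the transition state and the reactants at a chosen temperature and standard state.

Treating every mode as harmonic, the calculation arrives at a barrier that comes to 31.1 kcal/mol in free energy (harmonic, 1 atm) above the separated molecules at ωB97M-V/def2-TZVP//B3LYP-D3(BJ)/def2-SVP in the gas phase. The shift is worth stating on its own line: going from electronic energy to free energy (harmonic, 1 atm) at B3LYP-D3(BJ)/def2-SVP in the gas phase raises the barrier, counted from the separated molecules, by 13.9 kcal/mol. Let us give the low modes their own treatment, which brings us to a barrier that comes to 31.5 kcal/mol in free energy (low modes after Grimme, 1 atm) above the separated molecules at ωB97M-V/def2-TZVP//B3LYP-D3(BJ)/def2-SVP in the gas phase.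

One choice remains on our list, the standard state. Changing it for the harmonic case, we write a barrier that comes to 29.2 kcal/mol in free energy (harmonic, 1 M) above the separated molecules at ωB97M-V/def2-TZVP//B3LYP-D3(BJ)/def2-SVP in the gas phase. The treated low modes on that same standard state give a barrier that comes to 29.6 kcal/mol in free energy (low modes after Grimme, 1 M) above the separated molecules at ωB97M-V/def2-TZVP//B3LYP-D3(BJ)/def2-SVP in the gas phase.

So much for the climb; where does the step lead?

The step ends with a reaction energy that comes to -54.0 kcal/mol in electronic energy between the minima at the two ends of the path at ωB97M-V/def2-TZVP//B3LYP-D3(BJ)/def2-SVP in the gas phase.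

The geometry level gives a reaction energy that comes to -49.4 kcal/mol in electronic energy between the minima at the two ends of the path at B3LYP-D3(BJ)/def2-SVP in the gas phase.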